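`CO[C@@H]1[C@@H](C)[C@:3]2(C)[N:8]=[CH:6][C@H:2]1[N:4]=[N:5]2>>CO[C@@H]1[C@@H](C)[C:3](C)=[N:8][CH:6]=[CH:2]1.[N:4]#[N:5]`

`C[C@H]1[C@H](C=O)[C@@H:2]2[CH:6]=[N:8][C@@:3]1(C)[N:5]=[N:4]2>>C[C@H]1[C@H](C=O)[CH:2]=[CH:6][N:8]=[C:3]1C.[N:4]#[N:5]`

The two reactions shown share their class: either one, taken from left to right as drawn, is a retro-Diels-Alder loss of dinitrogen from the bridged adduct of an azine and an alkene or allene.

The methoxy member and the formyl member share their reacting atoms and their changes of bonds. On the left-hand side of each stands one bridged molecule, with C2 and C3 as its bridgeheads; three bridges of two atoms join them: N4 and N5, C6 and N8, and two saturated ring carbons. On the right-hand side stand two molecules: dinitrogen and a six-membered ring with one nitrogen atom. C3-N5 breaks, and N4-C2 breaks. N5-N4, a double bond on the left-hand side, is the triple bond of dinitrogen on the right-hand side. C3-N8 rises to a double bond, C2-C6 rises to a double bond, and C6-N8 drops to a single bond. The one group that is changed stands on the saturated carbon bonded to C2: a methoxy group in the methoxy member, a formyl group in the formyl member. That carbon has no bond that changes, and the group therefore sits next to C2 on both sides. On the left-hand side, C2 is the bridgehead bonded to N4; on the right-hand side, it is a ring carbon of the new double bond to C6.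

What is compared throughout is the reaction energy at B3LYP-D3(BJ)/def2-SVP in the gas phase; a reaction energy is, for both members, the difference between the separate, relaxed molecules of the two sides, left-hand side subtracted from right-hand side; lower means more negative or less positive, and a lower member is named only where the two differ by more than 1.0 kcal/mol; neither kind of energy has structures of its own: structures and harmonic frequencies are those of B3LYP-D3(BJ)/def2-SVP; a molecule's zero-point-corrected energy takes in, beside the electronic energy, the energy that its harmonic vibrations keep at absolute zero.

In electronic energy the methoxy member shows a reaction energy of -31.6 kcal/mol, the formyl member one of -33.2 kcal/mol; the two differ by 1.6 kcal/mol, with the formyl member the lower.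

Taken in the zero-point-corrected energy, the reaction energy is -35.5 kcal/mol in the methoxy member's case and -37.1 kcal/mol in the formyl member's, so that the formyl member lies 1.6 kcal/mol lower.

Run the formyl member's reaction forwards and the methoxy member's backwards, on paper: the energy of that exchange is the formyl member's reaction energy less the methoxy member's.

The shifts from electronic energy to the zero-point-corrected energy are -3.9 kcal/mol (the methoxy member) and -3.9 kcal/mol (the formyl member): the difference stays at -1.6 kcal/mol, the same to the tenth.

For 416 counted pairs from 385 reactions of the class, this change of the kind of energy shifts a reaction energy by 4.1 kcal/mol and the difference within a pair by 0.1 kcal/mol, median sizes; in eight pairs out of ten the difference changes by at most 0.2 kcal/mol; 191 pairs can be ranked in electronic energy, and in the zero-point-corrected energy the ranking is unchanged in 183, reversed in none and lost, as too close, in 8; the pairs counted for the class include this pair.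

If a further pair from the class is to be judged, carry the difference in electronic energy over unchanged; eight times out of ten the difference in the zero-point-corrected energy lies within 0.2 kcal/mol of that; in 183 of the 191 ranked pairs the lower member stays the same; for a single reaction energy the median shift is 4.1 kcal/mol: at least twice a difference's 0.1 kcal/mol; the counts compare one setting with the other and give no verdict on the harmonic treatment.

The rule holds exactly here: the difference is the same to the tenth at both settings; the formyl member stays the lower member, in electronic energy and in the zero-point-corrected energy.

How often such an estimate holds was counted on some computed cases of the class; for further cases it may hold less often.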